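The structures of `[CH:6]#[N+:5][S-:2].C[C:8]1=[CH:4]CCC1=O>>C[C@@:8]12C(=O)CC[C@@H:4]1[S:2][N:5]=[CH:6]2` put a methyl group on C8 and a hydrogen on C4, the two alkene carbons of the ring, and a hydrogen on C6, the carbon end of the nitrile sulfide. The step drawn here, read from left to right, is a 1,3-dipolar cycloaddition of a nitrile sulfide to an alkene. The nitrile sulfide `[CH:6]#[N+:5][S-:2]` is a chain of three heavy atoms: C6, N5 and S2. C6 carries its one hydrogen and is joined to N5 by a triple bond; N5 bears the formal positive charge and S2, at the other end of the chain, the formal negative charge. This chain has no further substituent. The alkene `C[C:8]1=[CH:4]CCC1=O` is a cyclopentenone, with a five-membered ring of carbon atoms. C8 is bonded to the methyl group, to the carbonyl carbon of the ring and, by the double bond, to C4, so the carbonyl group stands directly next to C8. C4 carries a hydrogen and is bonded to a ring methylene group; a second methylene group links that one to the carbonyl carbon and closes the ring.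

Two bonds form in the same step. C6-C8 forms between the carbon end of the nitrile sulfide and the methyl-bearing alkene carbon. S2-C4 forms between the sulfur end and the hydrogen-bearing alkene carbon. C8-C4 drops to a single bond, and C6-N5 drops from the triple bond drawn in the reactant to a double bond. The formal charges on N5 and S2 are gone in the drawn product, and the sulfur-nitrogen bond stays in place. The product `C[C@:8]12[CH:6]=[N:5][S:2][C@H:4]1CCC2=O` has a new five-membered ring made up of C8, C6, N5, S2 and C4, and this ring shares the bond between C8 and C4 with the original carbocycle. C8 now has four carbon neighbours: the methyl group, the carbonyl carbon, C4 and C6. C4 has as neighbours S2, C8, the ring methylene group and its hydrogen. C6 keeps its hydrogen and is bonded to C8 and N5. The carbonyl group and both methylene groups appear in the product as they do in the alkene, and C8 and C4 are drawn as stereocentres.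

Counted from the complex of the two partners, the energies are electronic, at B3LYP-D3(BJ)/def2-SVP in the gas phase; how far a bond has come is measured by the share made of its change in Wiberg bond order from end to end of the path. This step's barrier is 12.1 kcal/mol and its reaction energy -31.5 kcal/mol. The saddle point has C6-C8 at 2.21 Å (bond order 0.27) and S2-C4 at 2.69 Å (bond order 0.30). There the two forming bonds have come 30% of their way on the mean; in its class, 410 steps computed alike, the median is 27% and eight of ten lie between 22% and 32%: this step lies inside that span. These steps split at their median reaction energy, -33.6 kcal/mol: the more downhill half has its saddle points at a median of 26%, the other half at 29%: in this class the bonds have come less far at the saddle points of the more downhill steps; this step is of the less downhill half. Beside two other classes computed alike, from the most downhill on, each with its median reaction energy and the median of how far the bonds have come at its saddle points: this step's class, 410 steps: -33.6 kcal/mol, 27%; a loss of carbon dioxide from a beta-lactone ([2+2] cycloreversion to an alkene), 142 steps: -14.7 kcal/mol, 59%; a Chugaev elimination, 42 steps: +2.6 kcal/mol, 45%. On a next step of this step's class allow for 5 points to either side of the class's median: eight of ten or more of its steps lie within that; less far the more downhill that next step is. On the same geometries the more reliable ωB97M-V/def2-TZVP gives this step a reaction energy of -40.4 kcal/mol. At ωB97M-V/def2-TZVP the median reaction energy for this step's class would be about -44 kcal/mol in place of -33.6 kcal/mol.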